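`COC[C@H:9](C)[CH2:6][N+:8](C)(C)[CH2-:7]`

Start with the drawing, the way I would at my desk. N8 carries a positive charge and two methyl groups. Its other two neighbours are C7, a methylene carbon with the negative charge, and C6, a methylene that leads on to C9. C9 is the branch point: it holds H9, a methyl group and a methoxymethyl arm. Trace the line from C7 through N8, C6 and C9 to H9 and you pass five atoms. The step as drawn is `COC[C@H:9](C)[CH2:6][N+:8](C)(C)[CH2-:7]>>C[N:8](C)[CH3:7].COC[C:9](C)=[CH2:6]`. H9-C7 forms, H9-C9 and C6-N8 break, and C9-C6 rises to a double bond. The step drawn here, read from left to right, is an alpha',beta elimination of a free ammonium ylide over five centres, the ylide carbon taking the beta hydrogen, giving an alkene and a tertiary amine.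

How high is the barrier of this step? If I quote it to a colleague, which number do I give? Does that number move with the kind of energy, and with the point where the count starts?

What follows is electronic energy at ωB97M-V/def2-TZVP on geometries from B3LYP-D3(BJ)/def2-SVP in the gas phase, with each barrier counted from the reactant at its lowest located minimum, wherever nothing else is named. The bare count comes out as a 13.8 kcal/mol barrier at ωB97M-V/def2-TZVP//B3LYP-D3(BJ)/def2-SVP in the gas phase, in electronic energy, above the reactant at its lowest located minimum. With zero-point energy included, the step shows a 12.3 kcal/mol barrier at ωB97M-V/def2-TZVP//B3LYP-D3(BJ)/def2-SVP in the gas phase, in electronic energy with zero-point energy, above the reactant at its lowest located minimum. Enthalpy is next, with a 12.2 kcal/mol barrier at ωB97M-V/def2-TZVP//B3LYP-D3(BJ)/def2-SVP in the gas phase, in enthalpy, above the reactant at its lowest located minimum. At B3LYP-D3(BJ)/def2-SVP in the gas phase, enthalpy in place of electronic energy lowers the barrier, counted from the reactant at its lowest located minimum, by 1.6 kcal/mol. Moving on to free energy, the calculation has a 12.3 kcal/mol barrier at ωB97M-V/def2-TZVP//B3LYP-D3(BJ)/def2-SVP in the gas phase, in free energy (harmonic, 1 atm), above the reactant at its lowest located minimum.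

Soft vibrations get a treatment of their own. The method after Grimme places each vibration's entropy between that of a harmonic oscillator and that of a free rotor, nearer the rotor the softer the vibration, while zero-point energy and enthalpy stay harmonic. Treated this way, the step has a 12.3 kcal/mol barrier at ωB97M-V/def2-TZVP//B3LYP-D3(BJ)/def2-SVP in the gas phase, in free energy (low modes after Grimme, 1 atm), above the reactant at its lowest located minimum. A change of standard state brings a 12.3 kcal/mol barrier at ωB97M-V/def2-TZVP//B3LYP-D3(BJ)/def2-SVP in the gas phase, in free energy (harmonic, 1 M), above the reactant at its lowest located minimum. Both changes in place give a 12.3 kcal/mol barrier at ωB97M-V/def2-TZVP//B3LYP-D3(BJ)/def2-SVP in the gas phase, in free energy (low modes after Grimme, 1 M), above the reactant at its lowest located minimum.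

Where does the count begin? Every figure so far starts from one zero. The path has a reactant end of its own, and counting from that minimum gives a 12.9 kcal/mol barrier at ωB97M-V/def2-TZVP//B3LYP-D3(BJ)/def2-SVP in the gas phase, in electronic energy, above the minimum at the reactant end of the path.

And where does the step lead? The step shows a reaction energy of -42.5 kcal/mol at ωB97M-V/def2-TZVP//B3LYP-D3(BJ)/def2-SVP in the gas phase, in electronic energy, between the minima at the two ends of the path. The geometry method shows a reaction energy of -48.6 kcal/mol at B3LYP-D3(BJ)/def2-SVP in the gas phase, in electronic energy, between the minima at the two ends of the path.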